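What can be read from the drawing before any energy is asked for? The dipole `[CH2:3]=[N+:4]=[N-:6]` carries only hydrogens on its carbon end C3, and its other end, N6, is a bare terminal nitrogen. The ring partner `[CH:1]1=[CH:9]C1` is a three-membered ring whose two alkene carbons, C9 and C1, each bear one hydrogen and share one methylene neighbour. No further group sits on a reacting atom. C3-C9 forms and N6-C1 forms, and the product `C1N=N[C@H]2C[C@@H]12` has a five-membered ring joined to the surviving three-membered one.

How high would the climb be, judged from the structures alone? The forecaster reasoned that the squeezed ring angle at the alkene carbons should already bend them toward the shape needed on the way up. It therefore expected a climb below that of an ordinary open-chain alkene. The forecaster thought that the absence of substituents would leave nothing in the way of the approach. For the reaction energy it expected a strongly downhill value, since two new single bonds should be won and the tension of the small ring should be discharged.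

Before a number can answer, its convention has to be known: energies are given in electronic energy at ωB97M-V/def2-TZVP//B3LYP-D3(BJ)/def2-SVP in the gas phase, unless something else is named, and a barrier is counted from the separated molecules. Under that convention the saddle point stands as a 9.9 kcal/mol barrier in electronic energy above the separated molecules at ωB97M-V/def2-TZVP//B3LYP-D3(BJ)/def2-SVP in the gas phase. On the height of the climb, the blind forecast of 6.5 kcal/mol for the barrier in electronic energy above the separated molecules at ωB97M-V/def2-TZVP//B3LYP-D3(BJ)/def2-SVP in the gas phase was 3.4 kcal/mol too low. The blind forecast of -63.0 kcal/mol for the reaction energy in electronic energy between the separate, relaxed molecules of the two sides at ωB97M-V/def2-TZVP//B3LYP-D3(BJ)/def2-SVP in the gas phase was 2.1 kcal/mol too high.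

Which kind of energy is meant? Zero-point energy is the vibrational energy that a molecule keeps even in its lowest vibrational state. With it included, the calculation has an 11.8 kcal/mol barrier in electronic energy with zero-point energy above the separated molecules at ωB97M-V/def2-TZVP//B3LYP-D3(BJ)/def2-SVP in the gas phase. The next kind is a 10.7 kcal/mol barrier in enthalpy above the separated molecules at ωB97M-V/def2-TZVP//B3LYP-D3(BJ)/def2-SVP in the gas phase. Then comes a 22.3 kcal/mol barrier in free energy (harmonic, 1 atm) above the separated molecules at ωB97M-V/def2-TZVP//B3LYP-D3(BJ)/def2-SVP in the gas phase. Does the treatment of the low modes matter? The answer is a 22.4 kcal/mol barrier in free energy (low modes after Grimme, 1 atm) above the separated molecules at ωB97M-V/def2-TZVP//B3LYP-D3(BJ)/def2-SVP in the gas phase. And the standard state? There the same saddle point is quoted as a 20.5 kcal/mol barrier in free energy (harmonic, 1 M) above the separated molecules at ωB97M-V/def2-TZVP//B3LYP-D3(BJ)/def2-SVP in the gas phase.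

What does the level do when the geometries are left untouched? Side by side, with the saddle point and the minima on both sides kept as optimised at B3LYP-D3(BJ)/def2-SVP, the barrier in electronic energy above the separated molecules in the gas phase comes to 6.8 kcal/mol at B3LYP-D3(BJ)/def2-SVP, 7.3 kcal/mol at PBE0-D3(BJ)/def2-TZVP, 10.1 kcal/mol at ωB97X-D/6-311+G(d,p), 11.5 kcal/mol at ωB97X-D/def2-TZVP and 9.9 kcal/mol at ωB97M-V/def2-TZVP. Against the geometry's own level, in electronic energy in the gas phase, the change from B3LYP-D3(BJ)/def2-SVP to ωB97X-D/def2-TZVP//B3LYP-D3(BJ)/def2-SVP raises the barrier, counted from the separated molecules, by 4.7 kcal/mol. A last question concerns the medium. For the one solvent, going from the gas phase to the SMD (solvation model based on density) continuum model of toluene at B3LYP-D3(BJ)/def2-SVP, in electronic energy, moves the barrier, counted from the separated molecules, by 0.2 kcal/mol, which counts as about the same. For the other, going from the gas phase to the SMD (solvation model based on density) continuum model of acetonitrile at B3LYP-D3(BJ)/def2-SVP, in electronic energy, moves the barrier, counted from the separated molecules, by 0.5 kcal/mol, which counts as about the same.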